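`CCC[C:4]1=[C:7](C#N)[C@H:9]2O[C@@H:2]1[CH:8]=[CH:1]2>>CCC[C:4]#[C:7]C#N.o1[cH:9][cH:1][cH:8][cH:2]1`

`COc1ccccc1[C:4]1=[C:7](C#N)[C@H:9]2O[C@@H:2]1[CH:8]=[CH:1]2>>COc1ccccc1[C:4]#[C:7]C#N.o1[cH:9][cH:1][cH:8][cH:2]1`

Read from left to right, both reactions drawn here are of one class: each is a retro-Diels-Alder loss of an alkyne from a 7-oxanorbornadiene to a furan.

Same in both: the bicyclic core and every reacting atom. Each starting molecule has a ring oxygen bridging C2 and C9. C2 is also joined to C4 and C8, and C9 to C7 and C1. C1-C8 is a double bond with one hydrogen on each carbon, and C4-C7 is the substituted double bond. C7 carries the cyano group in both members.

Two bonds break, C9-C7 and C2-C4, and the drawing shows no new bond between atoms that started unbonded. The remaining framework gets redrawn: C9-C1 and C8-C2 each rise to a double bond, C1-C8 drops to a single bond, and C4-C7, drawn double in the starting molecule, is drawn triple in the alkyne.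

The one change is the group on C4. The propyl member has a straight three-carbon chain there, attached through its methylene end. The 2-methoxyphenyl member has a benzene ring there, attached directly, with a methoxy group on the ring carbon next to the point of attachment. C4 is itself a reacting atom, one that loses a bond.

Both members give unsubstituted furan, built from the ring oxygen with C9, C1, C8 and C2. The other product is an alkyne with the cyano group on C7 and the member's own group on C4.

The kind of energy and the level stay the same throughout: electronic energy, at B3LYP-D3(BJ)/def2-SVP; the geometries come from the gas phase for both media; no lower barrier is named where the two lie within 1.0 kcal/mol; for either member a barrier is the height above the reactant at its lowest located minimum.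

In the gas phase, the propyl member has a barrier of 31.9 kcal/mol and the 2-methoxyphenyl member one of 33.4 kcal/mol; the propyl member's is the lower by 1.5 kcal/mol.

The propyl member's barrier stands at 31.7 kcal/mol and the 2-methoxyphenyl member's at 33.2 kcal/mol in a conductor-like polarizable continuum model of toluene, a gap of 1.5 kcal/mol with the propyl member as the lower.

The barriers move by -0.2 kcal/mol for the propyl member and by -0.2 kcal/mol for the 2-methoxyphenyl member between the gas phase and the conductor-like model of toluene; the gap, the 2-methoxyphenyl member's barrier less the propyl member's, stays at +1.5 kcal/mol: unchanged to the tenth.

With 202 pairs of 157 reactions of this class counted, the same change of medium moves a barrier by 0.1 kcal/mol in the median and a pair's gap by 0.1 kcal/mol, sizes without sign; eight of ten gaps move by 0.2 kcal/mol or less; the order that is called in the gas phase, in 95 pairs, stands in the conductor-like model of toluene in 93, is turned round in none and is too close to call in 2; this pair is among those counted.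

When a further pair of the class is taken up, the gap in the gas phase stands for the gap in the conductor-like model of toluene, give or take 0.2 kcal/mol in eight cases of ten; the barriers themselves move no further in this class: 0.1 kcal/mol in the median against 0.1 kcal/mol; these numbers leave aside how near the continuum model comes to the truth.

This pair's own move of the gap, 0.0 kcal/mol, lies within the 0.2 kcal/mol that covers eight cases of ten; the propyl member has the lower barrier in the gas phase and in the conductor-like model of toluene alike: the order holds.

How often such an estimate holds was counted on some computed cases of the class; for further cases it may hold less often.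

Outside that comparison, on the same geometries, the more reliable ωB97M-V/def2-TZVP gives gas-phase barriers of 39.6 kcal/mol for the propyl member and 40.5 kcal/mol for the 2-methoxyphenyl member.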